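Start with what is drawn: `FC(F)(F)/[CH:8]=[CH:3]/[CH:7]=[CH2:1].CN(C)C(=O)C[CH:5]=[O:6]>>CN(C)C(=O)C[C@@H:5]1[C@H:8](C(F)(F)F)[CH:3]=[CH:7][CH2:1][O:6]1`. The diene `[CH2:1]=[CH:7]/[CH:3]=[CH:8]/C(F)(F)F` carries a trifluoromethyl group on C8 and ends in a bare methylene at C1. The aldehyde supplies C5 and O6, and the two new bonds, C8-C5 and C1-O6, close a six-membered ring. What changes from one member to the other? In the dimethylcarbamoyl member, `CN(C)C(=O)C[CH:5]=[O:6]`, the carbon next to C5 bears the dimethylcarbamoyl group. In the fluoro member, `O=CCF`, that same carbon bears a fluorine atom. The varied group sits next to an atom that gains a bond, and the diene stays the same.

What would one expect from these structures alone? The forecaster reasoned that the trifluoromethyl group would make the diene a reluctant donor, and that the carbonyl would have to be a strong acceptor. The forecaster expected the short-range pull of the fluorine to make the carbonyl carbon more electrophilic. It reasoned that the amide carbonyl would act more weakly on the aldehyde, one carbon further from C5 (a miscount, since that carbonyl is attached to the same carbon as the fluorine and only its oxygen lies further out) and tempered by its nitrogen. It expected the larger dimethylcarbamoyl group to add repulsion near the trifluoromethyl group. The forecaster concluded that the fluoro member would have the lower barrier, and it guessed the size of the gap too.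

Unless something else is named, barriers are counted from the separated molecules and given in electronic energy, in the gas phase, at ωB97M-V/def2-TZVP//B3LYP-D3(BJ)/def2-SVP. The blind forecast that the fluoro member would have the lower barrier holds: the barrier in electronic energy above the separated molecules at ωB97M-V/def2-TZVP//B3LYP-D3(BJ)/def2-SVP in the gas phase for the dimethylcarbamoyl member, 25.2 kcal/mol, is higher than that for the fluoro member, 23.6 kcal/mol. On the size of the gap, the blind forecast of 1.5 kcal/mol for the gap by which the fluoro member would lie below the other, both barriers taken in electronic energy above the separated molecules at ωB97M-V/def2-TZVP//B3LYP-D3(BJ)/def2-SVP in the gas phase, came out 0.1 kcal/mol too small, which counts as a hit. What does the change do to the barrier itself? The barrier in electronic energy above the separated molecules at ωB97M-V/def2-TZVP//B3LYP-D3(BJ)/def2-SVP in the gas phase of the fluoro member lies 1.6 kcal/mol below that of the dimethylcarbamoyl member.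

Now look at each transition state, an endo ring of six reacting atoms. You would start with C8-C5, the forming bond at C5, and then go to C1-O6. The bond orders are of Wiberg's kind, in the IAO basis and the charges are IAO charges, at B3LYP-D3(BJ)/def2-SVP. The two members are about the same in the mean share of their change in bond order that the two forming bonds have made, the charge on C8, the charge on C1, the charge on C5, the charge on O6 and the synchronicity, all at the transition state. Where does each member stand along its path? The transition state is central in both members. And where does the step end? The reaction energy in electronic energy between the separate, relaxed molecules of the two sides at ωB97M-V/def2-TZVP//B3LYP-D3(BJ)/def2-SVP in the gas phase for the fluoro member, -28.4 kcal/mol, is higher than that for the dimethylcarbamoyl member, -30.0 kcal/mol. Finally, set this pair beside that gap: the barrier in electronic energy above the separated molecules at B3LYP-D3(BJ)/def2-SVP in the gas phase for the dimethylcarbamoyl member, 18.8 kcal/mol, is higher than that for the fluoro member, 16.5 kcal/mol.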